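`C[CH2:7][C:9]Cl`

Take two bonds, H7-C9 and H7-C7, and find them in this reaction: `C[CH2:7][C:9]Cl>>C/[CH:7]=[CH:9]\Cl`. The step drawn here, read from left to right, is a 1,2-shift of hydrogen in a singlet carbene. H7-C9 is the bond that has to be made, and H7-C7 is the bond that has to be broken.

Where do you find these atoms? Start on the left. The molecule there is the carbene, built on a chain of three carbons: a methyl group, then C7, then C9. What does C7 carry? It has the methyl group, H7, a second hydrogen and C9, which makes four single bonds. And C9? It has C7 and a chlorine atom, and that is all: two bonds as drawn, which marks C9 as the carbene carbon.

Now go to the right. The molecule there is an alkene that bears a chlorine atom, with the same atoms joined in a new way. C7 now carries the methyl group, one hydrogen and C9. C9 carries the chlorine atom, the former H7 and C7.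

What has happened between the two drawings? Count with me. H7 leaves C7 and lands on the neighbouring carbon, C9, so H7-C7 breaks and H7-C9 forms. That makes one bond broken and one bond formed. The third change lies between the two carbons: C7-C9 rises to a double bond. It is a single bond on the left and a double bond on the right, and it counts neither as formed nor as broken.

What stays where it was? The methyl group stays on C7, and so does the second hydrogen. The chlorine atom stays on C9. So you have two groups to keep in view at the reacting atoms: a methyl group on the carbon that gives up H7, and a chlorine atom on the carbon that receives it. All of the bond changes in this step take place between H7, C7 and C9.

How far have these bonds come at the saddle point, and where does this step stand among its like?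

A bond's progress is the share made of its change in Wiberg bond order from end to end of the path; the energies, electronic, in the gas phase, at B3LYP-D3(BJ)/def2-SVP, count from the minimum at the reactant end of the path. 8.4 kcal/mol up to the saddle point, -62.0 kcal/mol from end to end of the path. The saddle point in numbers: H7-C9 1.35 Å (bond order 0.42) and H7-C7 1.29 Å (bond order 0.49). The 74 steps of its class, computed alike, have a median of 48% for how far the two forming and breaking bonds have come at the saddle point, and eight of ten lie between 38% and 52%; here it is 44% on the mean: this step lies inside that span. Cut in two at their median reaction energy, -53.6 kcal/mol, these steps part so: the more downhill half has its saddle points at a median of 44%, the other half at 51%: in this class the bonds have come less far at the saddle points of the more downhill steps; this step is of the more downhill half. Taken class by class, 116 classes computed alike: the classes' saddle points lie at a median of 27% in the third with the most downhill median reaction energies (-107.7 kcal/mol to -31.9 kcal/mol), 40% in the middle third, 51% in the third at the uphill end (-6.0 kcal/mol to +37.8 kcal/mol); this step's class, at -53.6 kcal/mol, belongs to the first third; for related steps textbooks know this direction, the more downhill the earlier the saddle point, as the Hammond postulate. Within 10 points of the median of this step's class: there lie eight of ten or more of its steps, and so much a next step of the class has to allow for; less far the more downhill that next step is.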